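In `Br[C:1](=[CH2:4])[CH2:2][CH2:8][C:7](Br)=[CH2:6]>>Br[C:1]([CH2:4][CH2:6][C:7](Br)=[CH2:8])=[CH2:2]` the bond C4-C6 has to be made and the bond C2-C8 has to be broken. As drawn, from left to right, this step is a Cope rearrangement. Written without labels, reactant and product are one and the same molecule, `C=C(Br)CCC(=C)Br`: an open chain of six carbons with a bromine on each of its two inner alkene carbons. The labels are what tell the two ends of the step apart.

In the reactant the chain runs C4, C1, C2, C8, C7, C6. Its double bonds are C4-C1 and C7-C6, one at each end of the chain, and C4 and C6 are methylene ends, each carrying two hydrogens. The middle of the chain is the single bond C2-C8 between two methylene groups, and this is the bond that breaks. The two methylene ends C4 and C6 become joined as C4-C6 forms. In the same step C1-C2 rises to a double bond, C8-C7 rises to a double bond, C4-C1 drops to a single bond and C7-C6 drops to a single bond. In the product the chain runs C2, C1, C4, C6, C7, C8, with C2 and C8 as the methylene ends and C4-C6 as the single bond in the middle.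

Beyond hydrogen, the six reacting atoms carry two substituents: a bromine on C1 and a bromine on C7. C1 is the neighbour of both C2 and C4, and C7 is the neighbour of both C8 and C6. Each bromine therefore stands on the carbon that links an end of the bond being made with an end of the bond being broken. Both carbon-bromine bonds stay in place from reactant to product. C1 and C7 keep their bromines while their double-bond partners change: on C1 the partner C4 gives way to C2, and on C7 the partner C6 gives way to C8.

At the saddle point these six atoms, C1, C2, C8, C7, C6 and C4, form a ring in the shape of a chair.

Counted from the minimum at the reactant end of the path, the energies are electronic, at B3LYP-D3(BJ)/def2-SVP in the gas phase; how far a bond has come is measured by the share made of its change in Wiberg bond order from end to end of the path. The step has a barrier of 29.2 kcal/mol and a reaction energy of 0.0 kcal/mol. The saddle point in numbers: C4-C6 1.80 Å (bond order 0.66) and C2-C8 1.80 Å (bond order 0.66). There the two forming and breaking bonds have come 50% of their way on the mean; in its class, 509 steps computed alike, the median is 49% and eight of ten lie between 47% and 53%: this step lies inside that span. Up to a reaction energy of -2.0 kcal/mol, their median, these steps make up the half with the lower reaction energies, with saddle points at a median of 48%; the other half at 50%: in this class the bonds have come less far at the saddle points of the steps with the lower reaction energies; this step is of the half with the higher reaction energies. Three classes computed alike, in the order of their median reaction energies, each with that median and with the median of how far the bonds have come at its saddle points: 165 steps of the kind a Curtius rearrangement: -47.7 kcal/mol, 35%; 90 steps of the kind a Wolff rearrangement: -23.2 kcal/mol, 40%; this step's own class, 509 steps: -2.0 kcal/mol, 49%. Eight of ten or more of the steps of this step's class keep within 4 points of its median; allow for as much on a next step of the class; less far the lower that next step's reaction energy. At the more reliable ωB97M-V/def2-TZVP the median reaction energy for the Curtius rearrangement would be about -56 kcal/mol in place of -47.7 kcal/mol. At ωB97M-V/def2-TZVP the median reaction energy for the Wolff rearrangement would be about -33 kcal/mol in place of -23.2 kcal/mol.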